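I start with what the forecaster could see: the structures, the bonds that change, the level, the medium and the question asked. It could see no number from the calculation. I read the same drawing now: `c1ccc([CH:9]=[N+:8]=[N-:5])cc1.c1coc(C[C:2]#[CH:3])n1>>c1ccc([C@H:9]2[N:8]=[N:5][CH:3]=[C:2]2Cc2ncco2)cc1`.

The step drawn here, read from left to right, is a 1,3-dipolar cycloaddition of a diazo compound to an alkyne.

I name the players. Partner A is `[N-:5]=[N+:8]=[CH:9]c1ccccc1`, which bears N5, N8 and C9, and partner B is `[CH:3]#[C:2]Cc1ncco1`, which bears C2 and C3. C9 carries a phenyl group and one hydrogen. C2 is the internal alkyne carbon and carries the methylene arm to the oxazole. C3 is the terminal alkyne carbon. Two bonds form: C9-C2 and N5-C3. The ring that closes has five members: C9, N8, N5, C3 and C2. C9-N8 drops to a single bond. C2-C3 goes from triple to double as drawn.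

What would someone with only these drawings reason? The forecaster reasoned that both new bonds would form in one step. It reasoned that the alkyne carried only an alkyl substituent and would get no strong electronic acceleration. The forecaster thought the phenyl group on C9 would make partner A less reactive than the parent. It judged that C9 on the substituted carbon C2 would be the less natural pairing, and that this pairing would raise the barrier somewhat. That pairing should also push C9-C2 a little longer. The forecaster concluded with one figure for the barrier above the complex of the two partners. It argued that two pi bonds would be traded for two sigma bonds and that the step would be strongly exothermic. Both forming bonds should then still be long at the transition state. The forecaster guessed a length for each of C9-C2 and N5-C3. The transition state should then lie early on the path.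

Now I turn to the calculation. The path has a single stage.

I take the carbon-carbon contact and fix the scale. The computed path has C9-C2 measuring 1.50 Å at the product end of the path. Back along the path I find C9-C2 measuring 2.26 Å at the transition state. The forecast of 2.30 Å for C9-C2 proved 0.04 Å too long, which counts as a hit.

Then the nitrogen-carbon contact gets the same treatment. The optimised path has N5-C3 measuring 1.43 Å at the product end of the path. Its saddle structure has N5-C3 measuring 2.25 Å at the transition state. The forecast of 2.48 Å for N5-C3 proved 0.23 Å too long.

Distances are settled, so I move to bond orders. The charges are IAO charges and the bond orders are of Wiberg's kind, in the IAO basis, at B3LYP-D3(BJ)/def2-SVP. The bond order of C9-C2 at the transition state, 0.29, and that of N5-C3, 0.29, are about the same. The three bonds already present come next, and I see C9-N8 with a bond order of 1.27 at the transition state, C2-C3 with a bond order of 2.55 and N5-N8 with a bond order of 2.27.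

How far have the new bonds come? C9-C2 has covered 29% of the way to its product bond order, and N5-C3 has covered 26% of the way to its product bond order. The two forming bonds have made 27% of their change in bond order on average. Now the place of the saddle point on the path: the blind forecast that the transition state would be early holds: the transition state is early.

Which way does charge move? Partner A has given up 0.09 e of charge at the transition state, and partner B has taken up 0.09 e of charge at the transition state.

The frontier orbitals get one look. The gap from the HOMO of partner A to the LUMO of partner B at B3LYP-D3(BJ)/def2-SVP, 5.3 eV, and the gap from the HOMO of partner B to the LUMO of partner A at B3LYP-D3(BJ)/def2-SVP, 5.2 eV, are about the same.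

That leaves the energies, and I need their convention. Unless the sentence names something else, read every energy as electronic energy at ωB97M-V/def2-TZVP on geometries from B3LYP-D3(BJ)/def2-SVP in the gas phase and every barrier as measured from the complex of the two partners. For the step as a whole the calculation has a reaction energy of -49.0 kcal/mol in electronic energy between the minima at the two ends of the path at ωB97M-V/def2-TZVP//B3LYP-D3(BJ)/def2-SVP in the gas phase. The climb is the last thing I need. Here the calculation has a 20.2 kcal/mol barrier in electronic energy above the complex of the two partners at ωB97M-V/def2-TZVP//B3LYP-D3(BJ)/def2-SVP in the gas phase. The blind forecast of 17.0 kcal/mol for the barrier in electronic energy above the complex of the two partners at ωB97M-V/def2-TZVP//B3LYP-D3(BJ)/def2-SVP in the gas phase proved 3.2 kcal/mol too low.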